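`C[N+:1](C)(C)[N-:6][C:4](=[O:9])[c:8]1cccc([N+](=O)[O-])c1`

Let us begin with what stays the same. In both reactions the carbonyl carbon C4 carries O9, is joined to the ring atom C8, and is bound to N6, the negatively charged nitrogen. N6 in turn is bound to N1, the positive nitrogen with its three methyl groups. Drawn for the 3-nitrophenyl member, the step is `C[N+:1](C)(C)[N-:6][C:4](=[O:9])[c:8]1cccc([N+](=O)[O-])c1>>C[N:1](C)C.O=[N+]([O-])c1ccc[c:8]([N:6]=[C:4]=[O:9])c1`. On the board, C8-N6 forms, C8-C4 breaks and N6-N1 breaks, and C4-N6 rises to a double bond. N1 leaves with its three methyl groups as a neutral amine.

What we change is the aryl group on C4: 3-nitrophenyl in one member, 4-methylphenyl in the other, whose reactant is `Cc1cc[c:8]([C:4](=[O:9])[N-:6][N+:1](C)(C)C)cc1`. C8, the atom through which that group is attached, is itself a reacting atom. The nitro group stands meta to C8 and the methyl group para to C8, and neither of those two groups sits on a reacting atom.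

What does this change do to the barrier? And what happens to the three bonds at each transition state? For the energies, barriers are counted from the minimum at the reactant end of the path; unless something else is named they are given in electronic energy, in the gas phase, at ωB97M-V/def2-TZVP//B3LYP-D3(BJ)/def2-SVP. In the calculation, going from the 4-methylphenyl member to the 3-nitrophenyl member raises the barrier in electronic energy above the minimum at the reactant end of the path at ωB97M-V/def2-TZVP//B3LYP-D3(BJ)/def2-SVP in the gas phase by 3.6 kcal/mol, from 37.9 kcal/mol to 41.5 kcal/mol.

Now we look at each transition state in turn, and by bond order is meant the Wiberg bond order in the IAO basis, at B3LYP-D3(BJ)/def2-SVP. The aryl group is attached to C4 through C8-C4, so we take that bond now and set it beside N6-N1. At the transition state of the 4-methylphenyl member, C8-C4 is less advanced than N6-N1, and at the transition state of the 3-nitrophenyl member, C8-C4 is less advanced than N6-N1.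

Then we turn to C8-N6, the new bond at the same ring atom. At the transition state of the 4-methylphenyl member, C8-N6 is less advanced than N6-N1. For the other member, N6-N1 is further along than C8-N6 at the transition state of the 3-nitrophenyl member.

How do the two saddle points look side by side? The two members are about the same in the C8-N6 distance, the C8-C4 distance, the N6-N1 distance, the mean share of their change in bond order that the three forming and breaking bonds have made and the synchronicity, all at the transition state. As for the place on the path, the transition state is central in both members.

Where does the step end? The reaction energy in electronic energy between the minima at the two ends of the path at ωB97M-V/def2-TZVP//B3LYP-D3(BJ)/def2-SVP in the gas phase for the 3-nitrophenyl member, -20.8 kcal/mol, is higher than that for the 4-methylphenyl member, -22.7 kcal/mol.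

We close with the level behind the geometries. There the calculation has a barrier for the 4-methylphenyl member of 34.2 kcal/mol in electronic energy above the minimum at the reactant end of the path at B3LYP-D3(BJ)/def2-SVP in the gas phase. Beside it stands a barrier for the 3-nitrophenyl member of 38.0 kcal/mol in electronic energy above the minimum at the reactant end of the path at B3LYP-D3(BJ)/def2-SVP in the gas phase.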